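One group separates these two reactions: the chain of `[N-:2]=[N+:8]=[N:5][C:9](=O)[CH2:3]CC(F)(F)F` ends in a trifluoromethyl group, and the chain of `CN(C)C(=O)C[CH2:3][C:9](=O)[N:5]=[N+:8]=[N-:2]` ends in a dimethylcarbamoyl group. Each chain runs from the carbonyl carbon C9, which carries the azide nitrogens N5, N8 and N2, through the methylene carbon C3 and a second methylene to the varied group. Both molecules undergo the same change of bonds, drawn for the trifluoromethyl member as `O=[C:9]([N:5]=[N+:8]=[N-:2])[CH2:3]CC(F)(F)F>>[N:2]#[N:8].O=[C:9]=[N:5][CH2:3]CC(F)(F)F`. C3-N5 forms, C3-C9 breaks and N5-N8 breaks; C9-N5 rises to a double bond, N8-N2 rises to a triple bond, and a dinitrogen molecule leaves. The varied group stands on none of these atoms. It is bonded to the second methylene, and that methylene is bonded to C3, the carbon that changes partners. How high is the barrier in each member? What happens at the reacting atoms when a group at this distance is exchanged?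

Energies come in here: what follows is electronic energy at ωB97M-V/def2-TZVP on geometries from B3LYP-D3(BJ)/def2-SVP in the gas phase wherever nothing else is named, with each barrier counted from the reactant at its lowest located minimum. Between the two members, going from the dimethylcarbamoyl member to the trifluoromethyl member lowers the barrier in electronic energy above the reactant at its lowest located minimum at ωB97M-V/def2-TZVP//B3LYP-D3(BJ)/def2-SVP in the gas phase by 2.0 kcal/mol, from 30.2 kcal/mol to 28.2 kcal/mol.

The transition states are the next place to look, and the charges are IAO charges and the bond orders are of Wiberg's kind, in the IAO basis, at B3LYP-D3(BJ)/def2-SVP. The second methylene is bonded to C3. The bonds to ask about are therefore the two at C3, C3-N5 and C3-C9, each set against N5-N8. N5-N8 is further along than C3-N5 at the transition state of the trifluoromethyl member, and N5-N8 is further along than C3-C9 at the transition state of the trifluoromethyl member. Turning to the dimethylcarbamoyl member, N5-N8 is further along than C3-N5 at the transition state of the dimethylcarbamoyl member, and at the transition state of the dimethylcarbamoyl member, N5-N8 is further along than C3-C9.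

How far along the path does each saddle point lie? The transition state is early in both members. And the charges on the reacting atoms, with the evenness of the bond changes? The two members are about the same in the mean share of their change in bond order that the three forming and breaking bonds have made, the charge on C3, the charge on C9, the charge on N5, the charge on N8 and the synchronicity, all at the transition state.

Where does the step end? It ends in dinitrogen beside `O=C=NCCC(F)(F)F` or `CN(C)C(=O)CCN=C=O`. For these products, the reaction energy in electronic energy between the separate, relaxed molecules of the two sides at ωB97M-V/def2-TZVP//B3LYP-D3(BJ)/def2-SVP in the gas phase for the dimethylcarbamoyl member, -51.5 kcal/mol, and that for the trifluoromethyl member, -50.5 kcal/mol, are about the same.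

Read on the method that supplied the geometries, the barrier in electronic energy above the reactant at its lowest located minimum at B3LYP-D3(BJ)/def2-SVP in the gas phase for the trifluoromethyl member, 37.0 kcal/mol, is lower than that for the dimethylcarbamoyl member, 38.7 kcal/mol.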